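Bonds to make and break in `[H]/[N:7]=[CH:6]\N.C[CH2:9][N:2](N)[NH2:8]>>C/[CH:9]=[N:2]\N.N[CH:6]([NH2:7])[NH2:8]`: C6-N8 and N7-H9 form, H9-C9 and N8-N2 break. Reading the drawing slowly, for my own later use: N8 is one of the two amino nitrogens on N2, and it ends up on C6. H9 sits on C9, the methylene carbon next to the methyl group, and it ends up on N7. C6-N7 drops to a single bond, and C9-N2 rises to a double bond. The other amino group on N2 stays where it is, and so does the amino group on C6, which leaves C6 carrying three nitrogens in the product. So two atoms change partners in the same step. At the saddle point the reacting atoms C6, N7, H9, C9, N2 and N8 form a ring of six atoms.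

The saddle point and the minima on both sides were optimised at B3LYP-D3(BJ)/def2-SVP, and each further level below is a single point on those geometries. Open questions for this one saddle point: how high is the barrier, what is the reaction energy, what does the dispersion term do, and how far does each number differ from one level to the next?

Energies are given in electronic energy at B3LYP-D3(BJ)/def2-SVP in the gas phase, unless something else is named, and a barrier is counted from the separated molecules. The calculation starts us with a barrier of 56.0 kcal/mol in electronic energy above the separated molecules at B3LYP-D3(BJ)/def2-SVP in the gas phase. The step as a whole comes out at a reaction energy of -18.8 kcal/mol in electronic energy between the separate, relaxed molecules of the two sides at B3LYP-D3(BJ)/def2-SVP in the gas phase.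

Next in line is B3LYP/def2-SVP, with the same basis set. Here the barrier entry is a barrier of 61.6 kcal/mol in electronic energy above the separated molecules at B3LYP/def2-SVP//B3LYP-D3(BJ)/def2-SVP in the gas phase. Its partner for the whole step is a reaction energy of -18.9 kcal/mol in electronic energy between the separate, relaxed molecules of the two sides at B3LYP/def2-SVP//B3LYP-D3(BJ)/def2-SVP in the gas phase. For the dispersion question: at B3LYP-D3(BJ)/def2-SVP, in electronic energy, the D3(BJ) dispersion term lowers the barrier, counted from the separated molecules, by 5.6 kcal/mol.

Then another functional and another basis set at once, M06-2X/def2-TZVP. On those geometries the barrier entry is a barrier of 67.0 kcal/mol in electronic energy above the separated molecules at M06-2X/def2-TZVP//B3LYP-D3(BJ)/def2-SVP in the gas phase. For the whole step the entry is a reaction energy of -21.4 kcal/mol in electronic energy between the separate, relaxed molecules of the two sides at M06-2X/def2-TZVP//B3LYP-D3(BJ)/def2-SVP in the gas phase. Against the level of the structures, in electronic energy in the gas phase, the change from B3LYP-D3(BJ)/def2-SVP to M06-2X/def2-TZVP//B3LYP-D3(BJ)/def2-SVP raises the barrier, counted from the separated molecules, by 11.0 kcal/mol.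

One level remains. Computed on the same geometries, the barrier entry comes to a barrier of 66.7 kcal/mol in electronic energy above the separated molecules at ωB97M-V/def2-TZVP//B3LYP-D3(BJ)/def2-SVP in the gas phase. The whole step stands at a reaction energy of -21.0 kcal/mol in electronic energy between the separate, relaxed molecules of the two sides at ωB97M-V/def2-TZVP//B3LYP-D3(BJ)/def2-SVP in the gas phase. Against the level of the structures once again, in electronic energy in the gas phase, the change from B3LYP-D3(BJ)/def2-SVP to ωB97M-V/def2-TZVP//B3LYP-D3(BJ)/def2-SVP raises the barrier, counted from the separated molecules, by 10.6 kcal/mol.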